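`C/[N+:2]([CH2-:8])=[CH:3]/C#N.CS(=O)(=O)/[CH:1]=[CH:4]/C>>CS(=O)(=O)[C@@H:1]1[CH2:8][N:2](C)[C@@H:3](C#N)[C@H:4]1C`

`C/[N+:2]([CH2-:8])=[CH:3]/C#N.C/[CH:4]=[CH:1]/[N+](=O)[O-]>>C[N:2]1[CH2:8][C@H:1]([N+](=O)[O-])[C@@H:4](C)[C@H:3]1C#N`

The pair shown is made of two reactions of a single class: from left to right as drawn, a 1,3-dipolar cycloaddition of an azomethine ylide to an alkene each time.

The single change between the two: the methylsulfonyl member has a methylsulfonyl group on C1 where the nitro member has a nitro group, bound through sulfur in the one and through nitrogen in the other. Left-hand side, each member: two molecules. One is the azomethine ylide, identical in both. Its methylene end C8 hangs on the positively charged N2, which also carries a methyl group; C3, the carbon with the cyano group, is the other end of the ylide's carbon-nitrogen double bond. The second molecule is an alkene, with the double bond between C1 and C4 and a methyl group on C4.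

Right-hand side, each member: one molecule, a five-membered ring holding one nitrogen. Two bonds are new: C3-C4 forms and C8-C1 forms. C4-C1 drops to a single bond. The ylide's carbon-nitrogen double bond is a single bond on the right as well. Note for later: the changed group is on C1 on each side, so directly on an atom whose bonds change. On the left that is one end of the alkene; on the right, the ring carbon joined to C8 and C4.

Either member's reaction energy is a difference between the separate, relaxed molecules of the two sides: right-hand side less left-hand side; which member has the lower, that is the more negative, reaction energy is said only for differences above 1.0 kcal/mol; what is compared throughout is the reaction energy at B3LYP-D3(BJ)/def2-SVP in the gas phase; structures are not part of the comparison: reactants and products are those of B3LYP-D3(BJ)/def2-SVP, and so are the harmonic frequencies; free energy is meant at 298.15 K, with each molecule as an ideal gas at 1 atm; two molecules end as one in both reactions: translation and rotation are given up for vibration, a loss of entropy that the free energy counts and the electronic energy does not.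

In electronic energy the methylsulfonyl member shows a reaction energy of -61.2 kcal/mol, the nitro member one of -57.3 kcal/mol: the methylsulfonyl member is lower in reaction energy by 3.9 kcal/mol.

The methylsulfonyl member's reaction energy in free energy amounts to -41.4 kcal/mol, the nitro member's to -38.0 kcal/mol, so that the methylsulfonyl member lies 3.4 kcal/mol lower.

On paper, the nitro member's reaction forwards and the methylsulfonyl member's backwards add up to an exchange, whose energy is the nitro member's reaction energy less the methylsulfonyl member's.

On going from electronic energy to free energy the reaction energy of the methylsulfonyl member shifts by +19.8 kcal/mol, the one of the nitro member by +19.3 kcal/mol; the difference reads +3.9 kcal/mol in electronic energy and +3.4 kcal/mol in free energy and so changes by 0.5 kcal/mol.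

In this class, where 381 pairs of 354 reactions are counted, a reaction energy shifts by 18.6 kcal/mol in the median, a difference by 0.5 kcal/mol (sizes only); eight in ten differences change by 1.0 kcal/mol at most; a lower member is named in electronic energy in 298 pairs; in free energy that member stays lower in 278, gives way in none, and the call is too close in 20; this pair was itself counted.

In the case of one more pair from this class, take the difference as it stands in electronic energy and use that value in free energy: eight pairs out of ten stay within 1.0 kcal/mol; the ranking is kept in 278 of 298 ranked pairs; the 0.5 kcal/mol of a difference compares with 18.6 kcal/mol for a reaction energy on its own: at least double; the accuracy of the harmonic treatment is not what these counts test.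

In this pair the difference changes by 0.5 kcal/mol, within the rule's 1.0 kcal/mol; in electronic energy as in free energy, the lower reaction energy belongs to the methylsulfonyl member.

How often such an estimate holds was counted on some computed cases of the class; for further cases it may hold less often.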